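Which bonds have to be made and broken, named by their atom labels, in the step `C/[N:9]=[C:7](\c1ccc(-c2ccc(Cl)cc2)cc1)[N:4]=[N+:6]=[N-:3]>>C[n:9]1[c:7](-c2ccc(-c3ccc(Cl)cc3)cc2)[n:4][n:6][n:3]1`? As drawn, from left to right, this step is an azide-tetrazole ring closure. N9-N3 has to be made: it joins N9, the nitrogen of the carbon-nitrogen double bond, to N3, the end atom of the azide chain. No connection between atoms has to be broken. Both ends of the new bond belong to one molecule, so one molecule stands on each side and the two sides hold the same atoms. The left side is an open-chain imidoyl azide, in which N4, N6 and N3 make up the azide chain, with a formal positive charge on N6 and a formal negative charge on N3. The right side is a tetrazole: the new bond closes a five-membered ring that takes in all three azide nitrogens together with C7 and N9, and no atom of that ring bears a formal charge as drawn. Written with alternating single and double bonds, this ring has a changed pattern at C7 and N4: N9-C7 and N4-N6 each drop to a single bond and C7-N4 rises to a double bond. A methyl group sits on N9. C7 bears a biphenyl unit through a para position of its inner ring, and the outer ring carries a chlorine para to the link between the rings.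

Throughout this class one molecule becomes another; each reaction energy is the difference between the reactant and the product, each at its lowest located minimum: what the product side has, less what the reactant side has; geometries, harmonic frequencies and energies are all computed at B3LYP-D3(BJ)/def2-SVP in the gas phase; each species counts as an ideal gas at 1 atm, 298.15 K. The correction of this step is +2.6 kcal/mol: its reaction energy is -18.1 kcal/mol in electronic energy and -15.5 kcal/mol in free energy. By itself the entropy term is +1.5 kcal/mol: no molecule is gained or lost, so little free motion is traded for vibration or back; zero-point energy and thermal enthalpy make up the other +1.1 kcal/mol of the correction. For the 14,077 computed steps of whatever class in which one molecule becomes another, the largest with 26 non-hydrogen atoms, the middle one of the corrections is 0.0 kcal/mol; four in five stay between -1.7 kcal/mol and +2.8 kcal/mol; where no class is known, nothing is added to the electronic reaction energy; keep a margin of 2.8 kcal/mol. Narrowed to this class (401 counted steps) the median correction is +2.2 kcal/mol and four in five fall between +1.9 kcal/mol and +2.7 kcal/mol; the step told here stands inside that range. To estimate the reaction energy in free energy of a further step of this class, add 2.2 kcal/mol to its electronic reaction energy and allow 0.5 kcal/mol, that range's farthest reach from its median; the two margins come from how far the corrections scatter; the error of the level itself is in neither. Worked on this step, the rule by the count of molecules keeps -18.1 kcal/mol; computed: -15.5 kcal/mol; 2.6 kcal/mol apart, inside the count's margin of 2.8 kcal/mol. With the class's median instead, -18.1 kcal/mol plus 2.2 kcal/mol makes -15.9 kcal/mol, 0.4 kcal/mol away from the computed -15.5 kcal/mol, inside the class's margin of 0.5 kcal/mol; here the class's rule comes nearer.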